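The forecaster thought of a ring of four atoms, and of what it should cost to push a hydrogen around one. The step on the page is `C[CH2:8][C:4](C)(N)[CH:2]=O>>C/[CH:8]=[C:4](/C)N.O=[CH2:2]`. Read the drawing as a chemist would. C2 is the aldehyde carbon, and it hangs on C4. C4 also carries a methyl group and an amino group. C8 is the neighbouring carbon, with H8 on it and one more methyl group. On the right-hand side C2 is the carbon of a small carbonyl fragment with the former H8 on it, and C4 and C8 share a double bond. C2-H8 forms, C8-H8 breaks, C4-C2 breaks, and C4-C8 rises to a double bond, all in the same step. The reacting atoms H8, C8, C4 and C2 make up that ring at the transition state.

The forecaster reasoned that a hydrogen carried across four atoms should suffer from poor orbital overlap and a strongly bent path. The forecaster argued that the amino group should soften this somewhat by conjugating with the growing double bond between C4 and C8. It also reasoned that the methyl group on C8 should help the new double bond along. Breaking a carbon-carbon bond and a carbon-hydrogen bond at once through four centres should still be hard work, and from that balance the forecaster judged what the barrier should be. It reasoned that the step should cost energy overall, with one single bond lost and only the second link of a double bond gained. The forecaster concluded that an uphill step should have a late transition state. It expected the C4-C2 bond to be stretched far toward rupture at that point and the new C2-H8 bond to be fairly short.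

Now the calculation. Unless something else is named, an energy here is an electronic energy at B3LYP-D3(BJ)/def2-SVP in the gas phase, and a barrier is counted from the minimum at the reactant end of the path. The climb comes out as a barrier in electronic energy above the minimum at the reactant end of the path at ωB97M-V/def2-TZVP//B3LYP-D3(BJ)/def2-SVP in the gas phase that comes to 75.2 kcal/mol. Next to that stands a barrier in electronic energy above the minimum at the reactant end of the path at M06-2X/def2-TZVP//B3LYP-D3(BJ)/def2-SVP in the gas phase that comes to 74.4 kcal/mol. The third figure is a barrier in electronic energy above the minimum at the reactant end of the path at B3LYP-D3(BJ)/def2-SVP in the gas phase that comes to 72.6 kcal/mol. The blind forecast of 68.0 kcal/mol for the barrier in electronic energy above the minimum at the reactant end of the path at B3LYP-D3(BJ)/def2-SVP in the gas phase came out 4.6 kcal/mol too low. The step as a whole carries a reaction energy of 18.8 kcal/mol in electronic energy between the minima at the two ends of the path at B3LYP-D3(BJ)/def2-SVP in the gas phase.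

On to the geometry, bond by bond. The single bond under the aldehyde group shows a C4-C2 distance of 1.53 Å at the reactant end of the path and then a C4-C2 distance of 1.77 Å at the transition state. The forecast of 2.05 Å for C4-C2 came out 0.28 Å too long. The new link to hydrogen comes to a C2-H8 distance of 1.12 Å at the product end of the path, set against a C2-H8 distance of 1.26 Å at the transition state. The forecast of 1.35 Å for C2-H8 came out 0.09 Å too long, which counts as a hit. The old link to hydrogen shows a C8-H8 distance of 1.10 Å at the reactant end of the path and then a C8-H8 distance of 1.64 Å at the transition state.

Lengths alone leave the question of how far each bond has come, and for that the text needs one more convention. Here charges are IAO charges and bond orders are Wiberg bond orders in the IAO basis. The three bonds that form or break carry a C2-H8 bond order of 0.60 at the transition state, a C8-H8 bond order of 0.23 and a C4-C2 bond order of 0.60. The carbon pair that ends up doubly bonded has a C4-C8 bond order of 1.14. C2-H8 has made 66% of its change in bond order, and C8-H8 has made 75% of its change in bond order. C4-C2 has made 36% of its change in bond order.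

Now the charges along the hydrogen's route. At the carbon giving it up, the charge stands at -0.23 e on C8 at the reactant end of the path, then at -0.03 e on C8 at the transition state. At the receiving carbon there is 0.24 e on C2 at the reactant end of the path, then 0.11 e on C2 at the transition state. The hydrogen itself has 0.12 e on H8 at the reactant end of the path, then 0.07 e on H8 at the transition state.

As for the sequence along the path, along the path C2-H8 changes before C4-C2, and along the path C4-C2 lags behind C8-H8. The path has a single stage. On average the three forming and breaking bonds stand at 59% of their change in bond order at the transition state. The blind forecast that the transition state would be late does not hold: the transition state is central.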